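At the reactant end of the path I have two separate molecules, each with its bonds as drawn. One is the ketene `O=[C:5]=[C:4](F)F`: C5 carries the oxygen, C4 carries both fluorines, and the two carbons are joined by a double bond. The other is the alkyne `C[C:2]#[C:1]CC(=O)OC`, with an internal triple bond between C1 and C2. C2 carries a methyl group; C1 carries a methylene group that leads to the methyl ester. With the reacting atoms labelled, the step is drawn as `O=[C:5]=[C:4](F)F.COC(=O)C[C:1]#[C:2]C>>COC(=O)C[C:1]1=[C:2](C)[C:5](=O)[C:4]1(F)F`. The step drawn here, read from left to right, is a [2+2] cycloaddition of a ketene with an alkyne to a cyclobutenone.

Now for what has to happen to the atoms. Two bonds form: C4-C1 and C5-C2. C4-C5 drops to a single bond. C1-C2 goes from a triple bond to the double bond of the new ring. The product carries a four-membered ring, with a ketone in it and a carbon bearing two fluorines next to that ketone. The methyl group, the ester side chain and the fluorines stay on the carbons that held them, and the oxygen stays on C5. Two pairs of carbons have to join, and I want to watch both of them.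

For the numbers from here on, the setting, unless another is named: electronic energy, B3LYP-D3(BJ)/def2-SVP, the gas phase, with a barrier measured from the complex of the two partners. Bond orders are Wiberg bond orders in the IAO basis.

Take the pairs C4 with C1 and C5 with C2. 1% into the stretch of the path in which the bonds change, the electronic energy at B3LYP-D3(BJ)/def2-SVP in the gas phase stands at 5.2 kcal/mol above the complex of the two partners; C4-C1 is 2.92 Å long (bond order 0.01), C5-C2 is 2.39 Å long (0.11).

Where on this stretch does the transition state lie? The transition state lies at 18% of the stretch of the path in which the bonds change. How high does it stand? The calculation finds a barrier that comes to 8.3 kcal/mol in electronic energy above the complex of the two partners at B3LYP-D3(BJ)/def2-SVP in the gas phase. Beside it stands a barrier that comes to 10.0 kcal/mol in electronic energy above the complex of the two partners at ωB97M-V/def2-TZVP//B3LYP-D3(BJ)/def2-SVP in the gas phase.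

How far has the bond making got at that saddle point? At the transition state the two forming bonds stand, on average, at 22% of their change in bond order; under 40% counts as early and over 60% as late, so it is early; the per cent of the stretch measures something else, the place on the way.

Do C4-C1 and C5-C2 change together, or one after the other? Along the path C5-C2 changes before C4-C1. The path runs in two stages through a single transition state, with no minimum between them.

Look again at the same two pairs, C4 with C1 and C5 with C2. 98% into the stretch of the path in which the bonds change, the electronic energy at B3LYP-D3(BJ)/def2-SVP in the gas phase stands at 30.1 kcal/mol below the complex of the two partners; C4-C1 is 1.65 Å long (bond order 0.87), C5-C2 is 1.48 Å long (0.99).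

At 98% of that stretch the path is not yet at its end: the energy there lies 36.6 kcal/mol above the minimum at the product end of the path. The step as a whole comes out with a -66.7 kcal/mol reaction energy in electronic energy between the minima at the two ends of the path at B3LYP-D3(BJ)/def2-SVP in the gas phase.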